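How close can one come to this step's barrier and transition state from the drawn structures alone?

Let us begin with what the forecaster could see, and what it could not. It had the two structures, the list of bonds that change, the level and the medium. It had no number from the calculation, neither an energy nor a distance. Here is the step as drawn: `F[C:8]1=[CH:1][C@@H:6]([SiH3:5])[CH:9]=[CH:2]1>>F[C:8]1=[CH:2][C@H:9]([SiH3:5])[CH:6]=[CH:1]1`.

Read the left side slowly. The reactant is a five-membered carbon ring bearing one fluorine and one silyl group. C6 carries the silyl group and one hydrogen. Fluorine sits on C8, which is bonded to C1 and C2. Counting from C6 through C1, C8 and C2, C9 is the fifth atom, and it is also the ring neighbour of C6. On the right, the silyl group stands on C9. Si5-C6 breaks and Si5-C9 forms. C6-C1 rises to a double bond and C2-C8 rises to a double bond, while C8-C1 drops to a single bond and C9-C2 drops to a single bond.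

As drawn, from left to right, this step is a [1,5]-sigmatropic shift of a silyl group around a cyclopentadiene ring.

Now follow the forecaster's reasoning. The forecaster reasoned that fluorine would stay on the central carbon of the diene on both sides. It concluded that the two minima would be mirror images and the step thermoneutral. It inferred that the transition state would have to be symmetric, with silicon bridging C6 and C9 at equal distances. It judged that the position along the path would be exactly central. The forecaster expected both partial silicon-carbon bonds to be stretched well beyond a normal single bond. The forecaster thought silicon a good migrating group because its diffuse valence orbitals would overlap well with both ends at long range. It also reasoned, mistakenly, that the carbon framework would have to fold to bring C6 and C9 toward silicon; these two carbons are already bonded to each other in the ring, with silicon on C6. It expected that supposed fold to weigh on the barrier. The forecaster thought the fluorine would do little electronically and might stiffen the diene slightly.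

Now to the calculation, and to distances. How is silicon held at the two ends? The silyl group stands on C6 with Si5-C6 at 1.92 Å at the reactant end of the path, and on C9 with Si5-C9 at 1.92 Å at the product end of the path. The optimised saddle point has Si5-C6 at 2.16 Å at the transition state; the forecast of 2.38 Å for Si5-C6 came out 0.22 Å too long. On the other side of silicon the structure has Si5-C9 at 2.16 Å, and the forecast of 2.38 Å for Si5-C9 came out 0.22 Å too long. Si5-C9 at the transition state, 2.16 Å, and Si5-C6, 2.16 Å, are about the same.

How far have the bonds come at that point? A word on the measure: bond orders are Wiberg bond orders in the IAO basis and charges are IAO charges, at B3LYP-D3(BJ)/def2-SVP. The calculation has Si5-C9 with a bond order of 0.43 at the transition state, beside Si5-C6 with a bond order of 0.43. Around the ring stand C6-C1 with a bond order of 1.34 and C9-C2 with a bond order of 1.33. The other ring pair shows C2-C8 with a bond order of 1.40 and C8-C1 with a bond order of 1.40. Si5-C9 has covered 50% of the way to its product bond order, and Si5-C6 has covered 50% of the way to its product bond order. The two forming and breaking bonds have made 50% of their change in bond order on average. The blind forecast that the transition state would be central holds: this is a central transition state. The path has a single stage.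

The charges are best read atom by atom. Silicon has 0.65 e on Si5 at the reactant end of the path, next to 0.67 e on Si5 at the transition state. The carbon that loses silicon has -0.35 e on C6 at the reactant end of the path, next to -0.23 e on C6 at the transition state. The carbon that receives it has -0.14 e on C9 at the reactant end of the path, next to -0.23 e on C9 at the transition state.

That leaves the energies, and their convention: the level is ωB97M-V/def2-TZVP//B3LYP-D3(BJ)/def2-SVP in the gas phase and the energies are given in electronic energy, unless something else is named; a barrier is counted from the minimum at the reactant end of the path. The step has a reaction energy in electronic energy between the minima at the two ends of the path at ωB97M-V/def2-TZVP//B3LYP-D3(BJ)/def2-SVP in the gas phase that comes to 0.0 kcal/mol. As for the surroundings, going from the gas phase to the SMD (solvation model based on density) continuum model of acetonitrile at B3LYP-D3(BJ)/def2-SVP, in electronic energy, moves the barrier, counted from the reactant at its lowest located minimum, by 0.5 kcal/mol, which counts as about the same. Likewise, going from the gas phase to the SMD (solvation model based on density) continuum model of toluene at B3LYP-D3(BJ)/def2-SVP, in electronic energy, moves the barrier, counted from the reactant at its lowest located minimum, by 0.2 kcal/mol, which counts as about the same. Now the height of the climb itself: the barrier in electronic energy above the minimum at the reactant end of the path in the gas phase, always with the saddle point and the minima on both sides as optimised at B3LYP-D3(BJ)/def2-SVP, comes to 14.9 kcal/mol at B3LYP-D3(BJ)/def2-SVP, 12.0 kcal/mol at PBE0-D3(BJ)/def2-TZVP, 15.0 kcal/mol at ωB97X-D/def2-SVP, 14.5 kcal/mol at ωB97X-D/def2-TZVP and 13.7 kcal/mol at ωB97M-V/def2-TZVP. The blind forecast of 29.0 kcal/mol for the barrier in electronic energy above the minimum at the reactant end of the path at ωB97M-V/def2-TZVP//B3LYP-D3(BJ)/def2-SVP in the gas phase came out 15.3 kcal/mol too high.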